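Which bonds have to be made and broken between the labelled atoms of `C[C:2](Cl)=[C:7]=O.O=[C:9]=[CH:4]Br>>C[C@:2]1(Cl)[C:7](=O)[C@H:4](Br)[C:9]1=O`, and what sits at those atoms?

The step drawn here, read from left to right, is a [2+2] cycloaddition of two ketenes to a cyclobutane-1,3-dione.

Two bonds form, C2-C9 and C7-C4, and each of them joins one molecule to the other. The reactant side holds two ketenes. In `C[C:2](Cl)=[C:7]=O` the double bond C2-C7 links C2, which carries a methyl group and a chlorine atom, to the carbonyl carbon C7. In `O=[C:9]=[CH:4]Br` the double bond C4-C9 links C4, which carries a hydrogen atom and a bromine atom, to the carbonyl carbon C9. C2-C7 drops to a single bond, and C4-C9 drops to a single bond; neither is broken outright. The product side holds one molecule, `C[C@:2]1(Cl)[C:7](=O)[C@H:4](Br)[C:9]1=O`, with a four-membered ring of carbon atoms in the sequence C2, C7, C4, C9. The carbonyl carbons C7 and C9 stand opposite each other in this ring. C2 and C4 are the stereocentres of the product, each drawn with a defined configuration.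

Both reaction energies are differences between the separate, relaxed molecules of the two sides, product side less reactant side; geometries, harmonic frequencies and energies are all computed at B3LYP-D3(BJ)/def2-SVP in the gas phase; throughout this class two molecules become one; 298.15 K, every species an ideal gas at 1 atm. The correction of this step is +15.9 kcal/mol: its reaction energy is -35.5 kcal/mol in electronic energy and -19.6 kcal/mol in free energy. Two molecules end as one, so free motion has turned into vibration: the entropy term alone comes to +13.8 kcal/mol; the remaining +2.1 kcal/mol of the correction comes from zero-point energy and thermal enthalpy. Over all 22,021 computed steps in which two molecules become one, whatever their class, none larger than 28 non-hydrogen atoms, the corrections have their median at +18.1 kcal/mol; +16.1 kcal/mol to +19.7 kcal/mol holds four in five; without a class to go by, the estimate is the electronic reaction energy plus 18.1 kcal/mol, give or take 2.0 kcal/mol. That count is mostly of cycloadditions, though, and a whole class of any kind can lie outside its margin, often at about 15 kcal/mol. Counting this class alone, 52 steps give a median correction of +16.6 kcal/mol, four in five between +15.8 kcal/mol and +17.3 kcal/mol; the step told here stands inside that range. With the class known, add 16.6 kcal/mol to a further step's electronic reaction energy to get the one in free energy, with a margin of 0.8 kcal/mol, that range's farthest reach from its median; the two margins come from how far the corrections scatter; the error of the level itself is in neither. The coarser rule, worked on this step, gives -17.4 kcal/mol where the calculation has -19.6 kcal/mol: 2.2 kcal/mol apart, outside the coarser rule's margin of 2.0 kcal/mol. By the class's median, -35.5 kcal/mol plus 16.6 kcal/mol, the estimate for this step is -18.9 kcal/mol: a gap of 0.7 kcal/mol to the computed -19.6 kcal/mol, inside the class's margin of 0.8 kcal/mol; here the class's rule comes nearer.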